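`C/[N:5]=[N+:2](\C)[N-:7]c1ccccc1Cl.C[C:9]#[CH:8]>>C[N:5]1[N:2](C)[N:7](c2ccccc2Cl)[C:9](C)=[CH:8]1`

`C/[N:5]=[N+:2](\C)[N-:7]c1ccccc1.C[C:9]#[CH:8]>>C[N:5]1[N:2](C)[N:7](c2ccccc2)[C:9](C)=[CH:8]1`

The two reactions shown share their class: either one, taken from left to right as drawn, is a 1,3-dipolar cycloaddition of an azimine to an alkyne.

The 2-chlorophenyl member and the phenyl member start from the same alkyne, propyne, with a hydrogen on C8 and a methyl group on C9, and from the same chain of three nitrogens, N5, N2 and N7, with a methyl group on N5 and another on N2. On the left-hand side of each reaction stand two separate molecules, the azimine and the alkyne. The azimine is drawn with a double bond N5-N2, a plus charge on N2 and a minus charge on N7. On the right-hand side stands one neutral molecule, a ring of five atoms: N5, N2, N7, C9 and C8. For both members the new bonds are N5-C8 and N7-C9. No bond is gone outright: N5-N2 drops to a single bond, C8-C9 drops from a triple to a double bond, and the charges on N2 and N7 are gone. One group is changed. The aryl group on N7 is a plain phenyl ring in the phenyl member, and in the 2-chlorophenyl member it carries a chlorine on the ring carbon next to the one bonded to N7. That aryl ring sits directly on N7, an atom of a new bond, on both sides of the reaction. The chlorine stands three bonds away from N7, also on both sides.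

The four reaction energies are electronic energies, computed at B3LYP-D3(BJ)/def2-SVP; right-hand side less left-hand side, taken between the separate, relaxed molecules of the two sides: that is either member's reaction energy; a difference of 1.0 kcal/mol or less is too close to call; above that, the lower reaction energy is the more negative or less positive one; in the solvent model no structure is relaxed again: reactants and products stand as optimised in the gas phase.

Taken in the gas phase, the reaction energy is -53.6 kcal/mol in the 2-chlorophenyl member's case and -63.9 kcal/mol in the phenyl member's: the phenyl member is lower in reaction energy by 10.3 kcal/mol.

The reaction energies in a conductor-like polarizable continuum model of toluene are -50.5 kcal/mol (the 2-chlorophenyl member) and -59.1 kcal/mol (the phenyl member); the difference comes to 8.6 kcal/mol, and the lower value belongs to the phenyl member.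

On paper, the phenyl member's reaction forwards and the 2-chlorophenyl member's backwards add up to an exchange, whose energy is the phenyl member's reaction energy less the 2-chlorophenyl member's.

On going from the gas phase to the conductor-like model of toluene the reaction energy of the 2-chlorophenyl member shifts by +3.1 kcal/mol, the one of the phenyl member by +4.8 kcal/mol; that takes the difference from -10.3 kcal/mol to -8.6 kcal/mol: a change of 1.7 kcal/mol.

The count for this class covers 570 pairs built from 377 reactions: 0.8 kcal/mol is the median size of a difference's change, 3.7 kcal/mol that of a reaction energy's shift; in eight pairs out of ten the change is 1.7 kcal/mol or less; for the 447 pairs that can be ranked in the gas phase, the ranking in the conductor-like model of toluene is the same in 423, reversed in none and too close to call in 24; this pair was itself counted.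

For a pair of the class that was not counted, the difference in the gas phase is kept as the estimate in the conductor-like model of toluene, with 1.7 kcal/mol either way covering eight cases out of ten; the lower member stays the lower in 423 of 447 pairs that can be ranked; the 0.8 kcal/mol of a difference compares with 3.7 kcal/mol for a reaction energy on its own: at least double; the accuracy of the continuum model is not what these counts test.

This pair's own difference changes by 1.7 kcal/mol between the two settings, within the rule's 1.7 kcal/mol; and the phenyl member keeps the lower reaction energy from the gas phase to the conductor-like model of toluene.

How often such an estimate holds was counted on some computed cases of the class; for further cases it may hold less often.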